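Take the bonds to be made and broken between the labelled atoms of this step: `COC/[CH:6]=[CH:1]/COC/[CH:5]=[CH:7]/[CH:3]=[CH2:9]>>COC[C@H:6]1[CH2:9][CH:3]=[CH:7][C@@H:5]2COC[C@@H:1]21`.

The step drawn here, read from left to right, is an intramolecular Diels-Alder reaction.

What is the molecule on the left? It is one open chain, an acyclic ether with three carbon-carbon double bonds. Two of them, C9-C3 and C7-C5, are joined through C3-C7 as a conjugated diene. The third is C6-C1, and the chain's ether oxygen lies between it and the diene. C7-C5 and C6-C1 are both drawn trans.

Which bonds are new on the product side? C9-C6 forms, and C5-C1 forms. Both are carbon-carbon single bonds.

Which bonds are gone? No bond breaks in the drawing; what is lost is double-bond order. C9-C3, C7-C5 and C6-C1 each drop to a single bond, while C3-C7 rises to a double bond.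

What is the molecule on the right? It is one bicyclic ether, with a six-membered ring of carbon atoms and a five-membered ring that holds one oxygen atom. The two rings share C5-C1.

What sits at the reacting atoms? C9 is a methylene end. C6 carries a methoxymethyl group. C5 and C1 each carry one methylene group of the tether, and the oxygen atom links those two methylene groups.

Throughout this class one molecule becomes another; a single level serves throughout, B3LYP-D3(BJ)/def2-SVP in the gas phase, for geometries and harmonic frequencies too; the two reaction energies told here are taken between the reactant and the product, each at its lowest located minimum, as the product side's energy less the reactant side's.

For this step the calculation gives a reaction energy of -38.5 kcal/mol in electronic energy and of -34.6 kcal/mol with zero-point energy: its correction is +3.9 kcal/mol.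

The correction is a change in zero-point energy, the energy that every vibration keeps even at absolute zero: no molecule is gained or lost here, so the correction reflects stiffer or softer vibrations, not more or fewer of them.

Over 14,077 computed steps of every class in which one molecule becomes another (up to 26 non-hydrogen atoms), the corrections centre on a median of 0.0 kcal/mol, with four in five between -0.9 kcal/mol and +1.8 kcal/mol; where no class is known, nothing is added to the electronic reaction energy; keep a margin of 1.8 kcal/mol.

+4.1 kcal/mol is the median correction of 360 counted steps of this one class; four in five of them lie from +3.6 kcal/mol to +4.6 kcal/mol; this step's own correction lies inside that range.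

With the class known, add 4.1 kcal/mol to a further step's electronic reaction energy to get the one with zero-point energy, with a margin of 0.5 kcal/mol (how far that range reaches from its median); the margins told here describe the correction's spread, not the reaction energy's accuracy.

Worked on this step, the rule by the count of molecules keeps -38.5 kcal/mol; computed: -34.6 kcal/mol; 3.9 kcal/mol apart, outside the count's margin of 1.8 kcal/mol.

With the class known, -38.5 kcal/mol plus 4.1 kcal/mol comes to -34.4 kcal/mol, which leaves 0.2 kcal/mol to the computed -34.6 kcal/mol, inside the class's margin of 0.5 kcal/mol; here the class's rule comes nearer.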